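Student: What changes between the two sides of this step, and which atoms take part?

Tutor: Take the drawing itself: `[cH:11]1[cH:6][cH:7][n:8][n:3][cH:10]1.CC(=O)N(C)[C:1](C)=[CH2:5]>>CC(=O)N(C)[C@@:1]1(C)[C@@H:10]2[CH:11]=[CH:6][C@@H:7]([N:8]=[N:3]2)[CH2:5]1`. On the alkene, C1 carries a methyl group and the nitrogen of an amide, and that nitrogen bears a methyl group and an acetyl group. C5, the other alkene carbon, is a methylene end. On the azine, C7 and C10 each carry one hydrogen, with N8 next to C7 and N3 next to C10. The step drawn here, read from left to right, is a Diels-Alder reaction of an azine with an alkene.

The azine is pyridazine, a six-membered ring with its two nitrogens bonded to each other. The alkene has C1-C5 as its double bond. The product is a single bicyclic molecule: C7 and C10 are its bridgeheads, linked by three bridges of two atoms each, which are N8-N3, C11-C6 and C5-C1. Two bonds are new: C7-C5 forms and C10-C1 forms. No bond between two atoms is gone on the product side. C5-C1 drops to a single bond. In the ring, C7-N8, N3-C10, C6-C7 and C11-C10 each drop to a single bond, while N8-N3 rises to a double bond and C11-C6 rises to a double bond. The product is drawn with a defined configuration at C1, C7 and C10.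

Reaction energies are differences between the separate, relaxed molecules of the two sides; one set of geometries, optimised at B3LYP-D3(BJ)/def2-SVP, serves both levels; the energies are electronic, in the gas phase. This step's reaction energy is -5.9 kcal/mol at M06-2X/def2-TZVP and -9.1 kcal/mol at ωB97M-V/def2-TZVP; that is a shift of -3.2 kcal/mol. In this class, with 586 steps counted, the shift has a median of -3.1 kcal/mol, eight of ten from -3.7 kcal/mol to -2.6 kcal/mol; among those counted, this step lies inside that span. For a further step in this class, the estimate of the reaction energy at ωB97M-V/def2-TZVP is the value at M06-2X/def2-TZVP less 3.1 kcal/mol, give or take 0.6 kcal/mol, that span's farthest reach from its median; the margin tells how well the one level can stand in for the other in this class, not how accurate either is. Applied to this step, the rule turns -5.9 kcal/mol into -9.0 kcal/mol (less 3.1 kcal/mol), where ωB97M-V/def2-TZVP gives -9.1 kcal/mol; the two values lie 0.1 kcal/mol apart, inside the margin.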